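Swap one group on one carbon of a diene: what does that do to the barrier, and to the balance between the two bonds that form? Let us put the fluoro member on the board, `F/[CH:6]=[CH:5]/[CH:1]=[CH2:2].c1coc([CH:9]=[O:7])n1>>F[C@H:6]1[CH:5]=[CH:1][CH2:2][O:7][C@@H:9]1c1ncco1`, and beside it the acetyl member, `CC(=O)/[CH:6]=[CH:5]/[CH:1]=[CH2:2].c1coc([CH:9]=[O:7])n1>>CC(=O)[C@H:6]1[CH:5]=[CH:1][CH2:2][O:7][C@@H:9]1c1ncco1`.

Read along the labels. The diene `[CH2:2]=[CH:1]/[CH:5]=[CH:6]/F`, or in the other member the diene `[CH2:2]=[CH:1]/[CH:5]=[CH:6]/C(C)=O`, runs C6, C5, C1, C2, and the aldehyde `[O:7]=[CH:9]c1ncco1` brings C9 and O7. C6-C9 forms and C2-O7 forms, so a six-membered ring closes. In that ring C5-C1 rises to a double bond, C6-C5 and C1-C2 drop to single bonds, and C9-O7 drops to a single bond.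

The one thing we vary is the group on C6: fluoro in one member, acetyl in the other. That carbon is itself a reacting atom, and C6-C9 forms right at the carbon carrying the group. C2-O7 forms at the other end of the diene.

So we have some open questions on the board. How high is each barrier? How far has each new bond come at the saddle point? Does the group on C6 touch C6-C9 alone, or C2-O7 as well?

Energies come into it now, and here the level is ωB97M-V/def2-TZVP//B3LYP-D3(BJ)/def2-SVP in the gas phase, energies are told in electronic energy and a barrier is measured from the separated molecules, save where something else is named. The members are compared by their exo transition states, and the endo ones are left out. In the calculation, from the acetyl member to the fluoro member the barrier in electronic energy above the separated molecules at ωB97M-V/def2-TZVP//B3LYP-D3(BJ)/def2-SVP in the gas phase goes up by 1.8 kcal/mol, from 24.1 kcal/mol to 25.9 kcal/mol.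

Now we look at each saddle point, bond by bond. For this, the bond orders are of Wiberg's kind, in the IAO basis, at B3LYP-D3(BJ)/def2-SVP. We start at the carbon we changed, with C6-C9: the share of its change in bond order that C6-C9 has made at the transition state of the acetyl member, 30%, is smaller than that at the transition state of the fluoro member, 37%. Then we go to the other end of the diene, to C2-O7: the share of its change in bond order that C2-O7 has made at the transition state of the acetyl member, 54%, is larger than that at the transition state of the fluoro member, 46%.

What of the pair of new bonds as a whole? Over the two of them, the mean share of their change in bond order that the two forming bonds have made at the transition state of the acetyl member, 42%, and that at the transition state of the fluoro member, 41%, are about the same. How evenly do they change? Here the synchronicity at the transition state of the fluoro member, 0.89, is larger than that at the transition state of the acetyl member, 0.72. And where does the saddle point stand along the path? The transition state is central in both members.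

Then we follow each path down to the closed ring, to the end of the step: the reaction energy in electronic energy between the separate, relaxed molecules of the two sides at ωB97M-V/def2-TZVP//B3LYP-D3(BJ)/def2-SVP in the gas phase for the fluoro member, -27.8 kcal/mol, is lower than that for the acetyl member, -26.2 kcal/mol. We close on the barriers again, for the reader to set beside the pair above: the barrier in electronic energy above the separated molecules at B3LYP-D3(BJ)/def2-SVP in the gas phase for the acetyl member, 17.4 kcal/mol, is lower than that for the fluoro member, 20.0 kcal/mol.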